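`C[C:9](=[O:2])[CH2:4][N:8]=O`

A: Start with the ring in which the bonds change: C4, C9, O2 and N8, which make a ring of four atoms at the saddle point. The reactant is `C[C:9](=[O:2])[CH2:4][N:8]=O`. There the nitroso nitrogen N8 hangs on the methylene carbon C4, and C4 is joined to the carbonyl carbon C9, which carries O2.

B: And the product?

A: `C[C:9]([O:2][N:8]=O)=[CH2:4]`. The nitroso group has moved from carbon to oxygen. N8-O2 forms and C4-N8 breaks. C4-C9 rises to a double bond. C9-O2 drops to a single bond.

B: So one bond forms, one breaks, and the two between them trade their orders, all in the same step. The methyl group on C9 takes no part in the drawing. Where do the geometries come from?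

A: The saddle point and the minima on both sides were optimised at B3LYP-D3(BJ)/def2-SVP in the gas phase. Every other level is a single point on those structures.

B: Then the questions are plain. How high is the barrier for this shift of the nitroso group? By how much does the number differ when the level is changed? Before any energy, give me the convention.

A: Here it is: what follows is electronic energy at B3LYP-D3(BJ)/def2-SVP in the gas phase wherever nothing else is named, with each barrier counted from the minimum at the reactant end of the path.

B: Good. Shifts before barriers, please. Begin with the level that keeps the basis set of the geometry.

A: For that one, set against B3LYP-D3(BJ)/def2-SVP, B3LYP/def2-SVP//B3LYP-D3(BJ)/def2-SVP moves the barrier, counted from the minimum at the reactant end of the path, by 0.2 kcal/mol, which counts as about the same, both in electronic energy in the gas phase.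

B: Now the two levels with the other basis set.

A: Set against B3LYP-D3(BJ)/def2-SVP, M06-2X/def2-TZVP//B3LYP-D3(BJ)/def2-SVP raises the barrier, counted from the minimum at the reactant end of the path, by 8.8 kcal/mol, both in electronic energy in the gas phase.

B: And the remaining one?

A: Set against B3LYP-D3(BJ)/def2-SVP, ωB97M-V/def2-TZVP//B3LYP-D3(BJ)/def2-SVP raises the barrier, counted from the minimum at the reactant end of the path, by 6.7 kcal/mol, both in electronic energy in the gas phase.

B: I will not ask which of them to believe; that is not what these four numbers are for. What are the barriers themselves, in the same order of levels?

A: For this four-atom saddle point, keeping the structures of the saddle point and of the minima on both sides as B3LYP-D3(BJ)/def2-SVP gave them, the barrier in electronic energy above the minimum at the reactant end of the path in the gas phase is 29.8 kcal/mol at B3LYP-D3(BJ)/def2-SVP, 30.0 kcal/mol at B3LYP/def2-SVP, 38.6 kcal/mol at M06-2X/def2-TZVP and 36.5 kcal/mol at ωB97M-V/def2-TZVP.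

B: One thing is still open. What does the product end of the path cost against the reactant end, level by level?

A: At the geometry's own level the calculation finds a reaction energy of 13.8 kcal/mol in electronic energy between the minima at the two ends of the path at B3LYP-D3(BJ)/def2-SVP in the gas phase. The next level yields a reaction energy of 13.2 kcal/mol in electronic energy between the minima at the two ends of the path at B3LYP/def2-SVP//B3LYP-D3(BJ)/def2-SVP in the gas phase.

B: And the two single points with the other basis set?

A: One of them has a reaction energy of 15.2 kcal/mol in electronic energy between the minima at the two ends of the path at M06-2X/def2-TZVP//B3LYP-D3(BJ)/def2-SVP in the gas phase. For the other the result is a reaction energy of 14.5 kcal/mol in electronic energy between the minima at the two ends of the path at ωB97M-V/def2-TZVP//B3LYP-D3(BJ)/def2-SVP in the gas phase.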